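Notes to self, starting from the drawings. One molecule is `[N-:1]=[N+:9]=[O:2]`, a chain of three atoms: the terminal nitrogen N1, the central nitrogen N9 and the oxygen O2. As drawn, N1 carries the formal minus charge, N9 the formal plus, and O2 has no formal charge. Nothing else is attached to this chain. The other molecule is `CCO[C:4](C)=[CH2:3]`. C3 is a bare methylene end with two hydrogens. C4 carries a methyl group and an ethoxy group, whose oxygen sits directly on the doubly bonded carbon. All the substitution is on C4.

The two ends of the chain, N1 and O2, can each meet either carbon, and that is the fork. Either way the double bond between C3 and C4 drops to a single bond, and O2-N9 drops to a single bond too. On the substituted carbon at oxygen path, `[N-:1]=[N+:9]=[O:2].CCO[C:4](C)=[CH2:3]>>CCO[C@:4]1(C)[O:2][N:9]=[N:1][CH2:3]1`, O2-C4 and N1-C3 form. The ring that closes is `CCO[C@@:4]1(C)[CH2:3][N:1]=[N:9][O:2]1`, with five atoms, and C4 bears O2 as well as the ethoxy oxygen. On the substituted carbon at nitrogen path, `[N-:1]=[N+:9]=[O:2].CCO[C:4](C)=[CH2:3]>>CCO[C@@:4]1(C)[N:1]=[N:9][O:2][CH2:3]1`, O2-C3 and N1-C4 form. That ring is `CCO[C@:4]1(C)[CH2:3][O:2][N:9]=[N:1]1`, again with five atoms, and here C4 bears N1 and the ethoxy oxygen.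

Which end should go to which carbon? The forecaster reasoned that the ethoxy oxygen would push electron density to C3 and make it the nucleophilic carbon. It reasoned that C4 would be ready to carry positive charge once C3 had begun to bond. The forecaster judged that N1 would be the end most willing to take electrons, and it thought that O2 would gather negative charge. The forecaster argued that pairing C3 with N1 and C4 with O2 would match both ends, and that the other pairing would be mismatched. The forecaster expected that the substituted carbon at oxygen path would have the lower barrier, and it guessed a size for the gap.

Unless something else is named, an energy here is an electronic energy at ωB97M-V/def2-TZVP on geometries from B3LYP-D3(BJ)/def2-SVP in the gas phase and a barrier is counted from the separated molecules. On direction, the blind forecast that the substituted carbon at oxygen path would have the lower barrier holds: the barrier in electronic energy above the separated molecules at ωB97M-V/def2-TZVP//B3LYP-D3(BJ)/def2-SVP in the gas phase on the substituted carbon at nitrogen path, 34.4 kcal/mol, is higher than that on the substituted carbon at oxygen path, 29.6 kcal/mol. The blind forecast of 5.0 kcal/mol for the gap by which the substituted carbon at oxygen path would lie below the other, both barriers taken in electronic energy above the separated molecules at ωB97M-V/def2-TZVP//B3LYP-D3(BJ)/def2-SVP in the gas phase, came out 0.2 kcal/mol too large, which counts as a hit.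

Next, geometry. Bond orders are Wiberg bond orders in the IAO basis, at B3LYP-D3(BJ)/def2-SVP. On both paths the reacting atoms form a ring of five atoms at the transition state, and what I want from each is the length of the two new bonds and how far each has come.

One saddle point has 2.26 Å for O2-C4 and 1.97 Å for N1-C3 at the transition state of the substituted carbon at oxygen path. O2-C4 has made 24% of its change in bond order, and N1-C3 has made 48% of its change in bond order. Two facts to write down beside those numbers: at the transition state of the substituted carbon at oxygen path, N1-C3 is further along than O2-C4, and the transition state of the substituted carbon at oxygen path is early.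

The other saddle point shows 2.01 Å for O2-C3 and 2.06 Å for N1-C4 at the transition state of the substituted carbon at nitrogen path. O2-C3 has made 41% of its change in bond order, and N1-C4 has made 43% of its change in bond order. For its place on the path, the transition state of the substituted carbon at nitrogen path is central.

Back to the energies, with both geometries in hand. The substituted carbon at oxygen path is favoured over the substituted carbon at nitrogen path, of the paths computed, and the barrier in electronic energy above the separated molecules at ωB97M-V/def2-TZVP//B3LYP-D3(BJ)/def2-SVP in the gas phase of the substituted carbon at nitrogen path lies 4.8 kcal/mol above that of the substituted carbon at oxygen path.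

What about the far side of each barrier, the two rings themselves? The reaction energy in electronic energy between the separate, relaxed molecules of the two sides at ωB97M-V/def2-TZVP//B3LYP-D3(BJ)/def2-SVP in the gas phase on the substituted carbon at oxygen path, -13.8 kcal/mol, is lower than that on the substituted carbon at nitrogen path, -8.8 kcal/mol.

Last entry for these notes, on the barriers once more: the barrier in electronic energy above the separated molecules at B3LYP-D3(BJ)/def2-SVP in the gas phase on the substituted carbon at oxygen path, 23.2 kcal/mol, is lower than that on the substituted carbon at nitrogen path, 29.0 kcal/mol.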